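`N#Cc1ccc([CH2:9]/[CH:6]=[CH:4]\[CH:5]=[CH:1]/[CH:8]=[CH2:3])cc1>>N#Cc1ccc(/[CH:9]=[CH:6]/[CH:4]=[CH:5]\[CH:1]=[CH:8]/[CH3:3])cc1`

`NC(=O)[CH2:9]/[CH:6]=[CH:4]\[CH:5]=[CH:1]/[CH:8]=[CH2:3]>>NC(=O)/[CH:9]=[CH:6]/[CH:4]=[CH:5]\[CH:1]=[CH:8]/[CH3:3]`

The two reactions shown share their class: either one, taken from left to right as drawn, is a [1,7]-sigmatropic hydrogen shift.

The single change between the two reactions is the group on C9: a 4-cyanophenyl group in the 4-cyanophenyl member, a carbamoyl group in the carbamoyl member. On the left-hand side of each reaction stands an open chain of seven carbon atoms, running C9, C6, C4, C5, C1, C8, C3. C9 is a saturated carbon that bears the group, H9 and a second hydrogen, and C3 is a terminal methylene carbon. On the right-hand side stands an isomer with the same chain: C3 is a methyl end that carries the former H9, and C9 is a doubly bonded carbon with the group and one hydrogen. The same bonds change in both members. H9-C3 forms and H9-C9 breaks. C9-C6 rises to a double bond, C4-C5 rises to a double bond and C1-C8 rises to a double bond. C6-C4 drops to a single bond, C5-C1 drops to a single bond and C8-C3 drops to a single bond. The varied group sits directly on C9 on both sides, an atom whose bonds change, at the opposite end of the chain from C3. In the 4-cyanophenyl member a ring carbon is bonded to C9, and the cyano group stands further off, at the para position of that ring. In the carbamoyl member the carbonyl carbon is bonded to C9, and its oxygen and nitrogen stand one bond further off.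

One definition serves both members: right-hand side less left-hand side, taken between the reactant and the product, each at its lowest located minimum; only the kind of energy changes; level and medium stay B3LYP-D3(BJ)/def2-SVP and the gas phase; reaction energies are ranked with their signs, the more negative being the lower, and not ranked at 1.0 kcal/mol or less apart; the four numbers rest on the structures optimised at B3LYP-D3(BJ)/def2-SVP, on which the harmonic frequencies are computed at the same level; the conditions behind a free energy are an ideal gas at 1 atm for each molecule, and 298.15 K. Taken in electronic energy, the reaction energy is -8.0 kcal/mol in the 4-cyanophenyl member's case and -5.1 kcal/mol in the carbamoyl member's: a difference of 2.9 kcal/mol, and the 4-cyanophenyl member lies lower. The reaction energies in free energy are -8.0 kcal/mol (the 4-cyanophenyl member) and -5.3 kcal/mol (the carbamoyl member): the 4-cyanophenyl member is lower in reaction energy by 2.7 kcal/mol. The carbamoyl member's reaction energy less the 4-cyanophenyl member's equals the energy of an exchange on paper, in which the carbamoyl member's reaction runs forwards and the 4-cyanophenyl member's backwards. As the kind of energy changes, the 4-cyanophenyl member's reaction energy shifts by 0.0 kcal/mol, the carbamoyl member's by -0.2 kcal/mol; the difference between the two changes by 0.2 kcal/mol, from +2.9 kcal/mol to +2.7 kcal/mol. From 63 reactions of this class 140 pairs were formed and counted: the median shift of a reaction energy is 0.3 kcal/mol in size, the median change of a difference 0.5 kcal/mol; eight in ten differences change by 0.8 kcal/mol or less; a lower member is named in electronic energy in 90 pairs; in free energy that member stays lower in 80, gives way in none, and the call is too close in 10; that count includes this pair. For a pair of the class that was not counted, take the difference as it stands in electronic energy and use that value in free energy: eight pairs out of ten stay within 0.8 kcal/mol; in 80 of the 90 ranked pairs the lower member stays the same; single reaction energies are shifted no more than differences in this class: 0.3 kcal/mol against 0.5 kcal/mol in the median; the accuracy of the harmonic treatment is not what these counts test. In this pair the difference changes by 0.2 kcal/mol, within the rule's 0.8 kcal/mol; and the 4-cyanophenyl member keeps the lower reaction energy from electronic energy to free energy.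

How often such an estimate holds was counted on some computed cases of the class; for further cases it may hold less often.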